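`Cl[C:4]([CH:8]=[CH2:3])=[CH2:6].C/[N:1]=[CH:5]/C1OCCO1`

Six atoms form the ring at the transition state, which is endo: C3, C8, C4, C6, N1 and C5. Their labels stand in the reaction as drawn: `Cl[C:4]([CH:8]=[CH2:3])=[CH2:6].C/[N:1]=[CH:5]/C1OCCO1>>C[N:1]1[CH2:6][C:4](Cl)=[CH:8][CH2:3][C@H:5]1C1OCCO1`. As drawn, from left to right, this step is a hetero-Diels-Alder reaction of a diene with a heterodienophile.

Which bonds change? The diene carries chlorine on C4, and its methylene ends are C3 and C6. The imine has a methyl group on N1 and, on C5, a five-membered ring with two oxygens. Two bonds form: C3-C5 and C6-N1. C8-C4 rises to a double bond. C3-C8 drops to a single bond, C4-C6 drops to a single bond, and C5-N1 drops to a single bond. The product is a six-membered ring that holds N1, and chlorine stays on C4.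

Where do the structures come from? The saddle point and the minima on both sides were optimised at B3LYP-D3(BJ)/def2-SVP, and each other level here is a single point on those geometries. That leaves three questions open. How high is the barrier at the geometry's own level? What do the other levels give? How far does each stand from the first?

The level is B3LYP-D3(BJ)/def2-SVP in the gas phase, the energies are given in electronic energy and a barrier is counted from the separated molecules, unless something else is named. For this step the calculation finds a 17.5 kcal/mol barrier above the separated molecules, in electronic energy at B3LYP-D3(BJ)/def2-SVP in the gas phase.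

What do the other levels give for the same saddle point? Another functional on the same basis set yields a 16.2 kcal/mol barrier above the separated molecules, in electronic energy at PBE0-D3(BJ)/def2-SVP//B3LYP-D3(BJ)/def2-SVP in the gas phase. A third functional on that basis set yields a 21.6 kcal/mol barrier above the separated molecules, in electronic energy at ωB97X-D/def2-SVP//B3LYP-D3(BJ)/def2-SVP in the gas phase. That third functional with a different basis set yields a 27.0 kcal/mol barrier above the separated molecules, in electronic energy at ωB97X-D/def2-TZVP//B3LYP-D3(BJ)/def2-SVP in the gas phase.

And the energy of the whole step, from the two reactants to the ring? The geometry's own level has a reaction energy of -38.3 kcal/mol between the separate, relaxed molecules of the two sides, in electronic energy at B3LYP-D3(BJ)/def2-SVP in the gas phase. The second functional has a reaction energy of -48.1 kcal/mol between the separate, relaxed molecules of the two sides, in electronic energy at PBE0-D3(BJ)/def2-SVP//B3LYP-D3(BJ)/def2-SVP in the gas phase. The third has a reaction energy of -45.8 kcal/mol between the separate, relaxed molecules of the two sides, in electronic energy at ωB97X-D/def2-SVP//B3LYP-D3(BJ)/def2-SVP in the gas phase. With the other basis set, the entry is a reaction energy of -36.4 kcal/mol between the separate, relaxed molecules of the two sides, in electronic energy at ωB97X-D/def2-TZVP//B3LYP-D3(BJ)/def2-SVP in the gas phase.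

How far does each barrier stand from that of the geometry's own level? Taking the levels in the same order, from B3LYP-D3(BJ)/def2-SVP to PBE0-D3(BJ)/def2-SVP//B3LYP-D3(BJ)/def2-SVP the barrier, counted from the separated molecules, falls by 1.3 kcal/mol; both barriers are in electronic energy in the gas phase. Next, from B3LYP-D3(BJ)/def2-SVP to ωB97X-D/def2-SVP//B3LYP-D3(BJ)/def2-SVP the barrier, counted from the separated molecules, rises by 4.1 kcal/mol; both barriers are in electronic energy in the gas phase. Finally, from B3LYP-D3(BJ)/def2-SVP to ωB97X-D/def2-TZVP//B3LYP-D3(BJ)/def2-SVP the barrier, counted from the separated molecules, rises by 9.5 kcal/mol; both barriers are in electronic energy in the gas phase.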